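`COC(=O)[C:4]1=[C:2](c2cc(F)cc(F)c2)[CH2:6][C:1](=O)[O:5][CH2:3]1`

A: Read the ring as drawn. C4 carries the methyl ester group and is double-bonded to C2, which carries the difluorophenyl ring. C6 is a methylene between C2 and the carbonyl carbon C1. C3 is a second methylene, between C4 and the ring oxygen O5, and O5 is bonded to C1. The drawn ring is six-membered.

B: And the step itself?

A: Here it is, with labels on the reacting atoms: `COC(=O)[C:4]1=[C:2](c2cc(F)cc(F)c2)[CH2:6][C:1](=O)[O:5][CH2:3]1>>COC(=O)[C:4]([C:2](c1cc(F)cc(F)c1)=[CH2:6])=[CH2:3].O=[C:1]=[O:5]`. As drawn, from left to right, this step is a retro-hetero-Diels-Alder loss of carbon dioxide from a 3,6-dihydro-2-pyranone to a diene.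

B: Which bonds must change?

A: C6-C1 and C3-O5 break. O5-C1 rises to a double bond, and C1 leaves with its two oxygens as carbon dioxide. C6-C2 rises to a double bond, C4-C3 rises to a double bond, and C2-C4 drops to a single bond. The four carbons C3, C4, C2 and C6 are left as the diene, with the ester group on C4 and the difluorophenyl ring on C2.

B: Before any numbers, what would one forecast from these structures alone?

A: The forecaster pictured one cyclic transition state and a path in a single stage. It reasoned that the ester group and the aryl ring would conjugate with the forming diene and would lower the barrier somewhat.

B: One breaking bond is a carbon-oxygen bond and the other a carbon-carbon bond. Would the two go at once?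

A: The forecaster argued that oxygen leaving toward a carbonyl should be easier than cleaving a carbon-carbon bond, so C3-O5 should lengthen ahead of C6-C1.

B: And the place of the saddle?

A: The forecaster judged that the loss of a stable linear molecule would be roughly thermoneutral, with product stabilisation coming late. It expected a central transition state with both bonds stretched and neither gone.

B: Then walk the path. What is there to look at?

A: The two ring bonds that break, C6-C1 and C3-O5. For the numbers, what follows is electronic energy at B3LYP-D3(BJ)/def2-SVP in the gas phase wherever nothing else is named, with each barrier counted from the minimum at the reactant end of the path. Likewise, the bond orders are of Wiberg's kind, in the IAO basis. Take the foot of the climb: at 3% of the stretch of the path in which the bonds change the electronic energy at B3LYP-D3(BJ)/def2-SVP in the gas phase is 12.2 kcal/mol above the minimum at the reactant end of the path, with C6-C1 at 1.53 Å (bond order 0.93), C3-O5 at 1.61 Å (0.84).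

B: Where does the saddle point lie on that stretch?

A: The transition state comes at 54% of the stretch of the path in which the bonds change.

B: How far have the two ring bonds come at that saddle point?

A: At 54% of the stretch of the path in which the bonds change the electronic energy at B3LYP-D3(BJ)/def2-SVP in the gas phase is 38.4 kcal/mol above the minimum at the reactant end of the path, with C6-C1 at 1.78 Å (bond order 0.59), C3-O5 at 2.20 Å (0.26). The blind forecast that the transition state would be central holds: judged by how far the bond changes have come, the transition state is central.

B: How high is the saddle?

A: The calculation gives a barrier of 38.4 kcal/mol in electronic energy above the minimum at the reactant end of the path at B3LYP-D3(BJ)/def2-SVP in the gas phase. Beside it stands a barrier of 44.4 kcal/mol in electronic energy above the minimum at the reactant end of the path at ωB97M-V/def2-TZVP//B3LYP-D3(BJ)/def2-SVP in the gas phase. As to the height, the blind forecast of 37.0 kcal/mol for the barrier in electronic energy above the minimum at the reactant end of the path at B3LYP-D3(BJ)/def2-SVP in the gas phase came out 1.4 kcal/mol too low, which counts as a hit.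

B: Do the two ring bonds change together or one after the other?

A: C3-O5 is half changed at 40% of the stretch of the path in which the bonds change, and C6-C1 is half changed at 61% of that stretch. At the transition state, C3-O5 is further along than C6-C1. The blind forecast that C3-O5 would change before C6-C1 along the path holds: along the path C6-C1 lags behind C3-O5. That leaves the shape of the path: the forecast that the path would run in one stage holds: along the path the bonds change in one stage.

B: And at the close of the stretch, what is left of C6-C1 and C3-O5?

A: For those two bonds, at 100% of the stretch of the path in which the bonds change the electronic energy at B3LYP-D3(BJ)/def2-SVP in the gas phase is 18.6 kcal/mol above the minimum at the reactant end of the path, with C6-C1 at 2.38 Å (bond order 0.08), C3-O5 at 2.49 Å (0.02). The point at 100% of that stretch is not the path's end: its energy stands 22.6 kcal/mol above the minimum at the product end of the path. The step has a reaction energy of -4.0 kcal/mol in electronic energy between the minima at the two ends of the path at B3LYP-D3(BJ)/def2-SVP in the gas phase.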